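Start with what sits on the reacting atoms in `CC(C)/[CH:7]=[S+:4]/[O-:5].C/[CH:3]=[CH:8]/OC(F)(F)F>>CC(C)[C@@H:7]1[S:4][O:5][C@H:3](C)[C@H:8]1OC(F)(F)F`. C7 carries an isopropyl group and is double-bonded to S4, and S4 holds O5. On the other partner, C3 carries a methyl group and C8 a trifluoromethoxy group, with a double bond between those two carbons. Two bonds form: C7-C8 and O5-C3. C7-S4 drops to a single bond, and C8-C3 drops to a single bond. The product is a ring of five atoms with sulfur and oxygen side by side. As drawn, from left to right, this step is a 1,3-dipolar cycloaddition of a sulfine (a thiocarbonyl oxide) to an alkene.

The forecaster reasoned that C7 would be the electrophilic end of the sulfine. It thought the trifluoromethyl group would pull hard on the ether oxygen's lone pair, and that the alkene should then be only a weak nucleophile. The forecaster judged that joining C7 to C8 would give only a modest electronic match. It expected a climb above that of a sulfine meeting a strongly activated alkene. For the far end of the step, the forecaster reasoned that two sigma bonds would replace two pi bonds, and that one of these would be a weak carbon-sulfur pi bond. It expected the step to run downhill, and it judged that the sulfur-oxygen single bond in the ring would be a weak one.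

Now for real figures: energies are given in electronic energy at ωB97M-V/def2-TZVP//B3LYP-D3(BJ)/def2-SVP in the gas phase, unless something else is named, and a barrier is counted from the separated molecules. The calculation puts the saddle point at a barrier of 19.6 kcal/mol in electronic energy above the separated molecules at ωB97M-V/def2-TZVP//B3LYP-D3(BJ)/def2-SVP in the gas phase. On that climb, the blind forecast of 19.0 kcal/mol for the barrier in electronic energy above the separated molecules at ωB97M-V/def2-TZVP//B3LYP-D3(BJ)/def2-SVP in the gas phase lies 0.6 kcal/mol under the calculated value and counts as a hit.

The same saddle point has a second starting point, and from there the count arrives at a barrier of 24.5 kcal/mol in electronic energy above the complex of the two partners at ωB97M-V/def2-TZVP//B3LYP-D3(BJ)/def2-SVP in the gas phase. The distance between the two zeros has its own figure. Counted from the complex of the two partners the barrier in electronic energy at B3LYP-D3(BJ)/def2-SVP in the gas phase is 9.5 kcal/mol higher than counted from the separated molecules. The depth of the complex is no sharp number here: in a double-zeta basis close partners borrow each other's basis functions, and that lowers both the complex and the transition state by a few kcal/mol against the separated molecules.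

Next comes the choice of method on unchanged structures. With the saddle point and the minima on both sides kept as optimised at B3LYP-D3(BJ)/def2-SVP, the barrier in electronic energy above the separated molecules in the gas phase comes to 8.3 kcal/mol at B3LYP-D3(BJ)/def2-SVP, 9.0 kcal/mol at B3LYP-D3(BJ)/6-31G(d), 11.8 kcal/mol at M06-2X/6-31G(d), 13.4 kcal/mol at ωB97X-D/def2-SVP and 19.6 kcal/mol at ωB97M-V/def2-TZVP. Taking these one at a time, going from B3LYP-D3(BJ)/def2-SVP to B3LYP-D3(BJ)/6-31G(d)//B3LYP-D3(BJ)/def2-SVP, in electronic energy in the gas phase, moves the barrier, counted from the separated molecules, by 0.8 kcal/mol, which counts as about the same. Next, going from B3LYP-D3(BJ)/def2-SVP to M06-2X/6-31G(d)//B3LYP-D3(BJ)/def2-SVP, in electronic energy in the gas phase, raises the barrier, counted from the separated molecules, by 3.5 kcal/mol. The third comparison is this: going from B3LYP-D3(BJ)/def2-SVP to ωB97X-D/def2-SVP//B3LYP-D3(BJ)/def2-SVP, in electronic energy in the gas phase, raises the barrier, counted from the separated molecules, by 5.1 kcal/mol.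

That leaves where the step leads. The path ends with a reaction energy of -31.9 kcal/mol in electronic energy between the minima at the two ends of the path at ωB97M-V/def2-TZVP//B3LYP-D3(BJ)/def2-SVP in the gas phase. The two sides show a reaction energy of -39.1 kcal/mol in electronic energy between the separate, relaxed molecules of the two sides at ωB97M-V/def2-TZVP//B3LYP-D3(BJ)/def2-SVP in the gas phase. The geometry's own method has a reaction energy of -35.9 kcal/mol in electronic energy between the minima at the two ends of the path at B3LYP-D3(BJ)/def2-SVP in the gas phase. The blind forecast of -28.0 kcal/mol for the reaction energy in electronic energy between the separate, relaxed molecules of the two sides at ωB97M-V/def2-TZVP//B3LYP-D3(BJ)/def2-SVP in the gas phase lies 11.1 kcal/mol over the calculated value.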